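Which bonds have to be made and broken in `[BH3-:3][NH3+:1].c1ccc(/[CH:8]=[N:9]/c2ccoc2)cc1>>[BH2:3][NH2:1].c1ccc([CH2:8][NH:9]c2ccoc2)cc1`?

The step drawn here, read from left to right, is a transfer of two hydrogens from an amine borane to an imine.

H1-N9 and H3-C8 form, and H1-N1 and B3-H3 break. C8-N9 drops to a single bond. That gives two new bonds to hydrogen and two old bonds to hydrogen lost, all across the two molecules.

What gives up the hydrogens? The molecule on the left is ammonia borane, with B3 and N1 joined by a single bond. B3 bears three hydrogens, H3 among them, and a formal negative charge. N1 bears three hydrogens, H1 among them, and a formal positive charge.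

What takes them up? The partner is an imine, with C8 double-bonded to N9. C8 bears one hydrogen and a phenyl ring. N9 bears no hydrogen as drawn; its substituent is a furan ring, a five-membered ring with one oxygen, attached through a ring carbon that is not bonded to that oxygen. None of the bonds that change lies in the phenyl ring or the furan ring.

Which hydrogen goes where? H3 passes from boron to carbon, from B3 to C8. H1 passes from nitrogen to nitrogen, from N1 to N9.

What is new in the products? C8 now bears two hydrogens and N9 bears one, which makes the imine a secondary amine with its phenyl and furan rings in place. B3 and N1 now bear two hydrogens each, and neither carries a formal charge.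

Electronic energies in the gas phase, barriers from the separated molecules; both levels on geometries from B3LYP-D3(BJ)/def2-SVP.

This step's barrier is 9.5 kcal/mol at M06-2X/def2-TZVP and 11.1 kcal/mol at ωB97M-V/def2-TZVP: it moves by +1.6 kcal/mol. For that change the class's median is +1.5 kcal/mol over 44 steps computed alike; eight of ten lie between +0.8 kcal/mol and +2.1 kcal/mol; this step lies inside that span. For a next step of this class computed alike: add the class's median to the barrier at M06-2X/def2-TZVP and allow for 0.7 kcal/mol: so near the sum came to the barrier at ωB97M-V/def2-TZVP in eight of ten or more of these steps. Held against this step: the sum, 11.0 kcal/mol, lies 0.1 kcal/mol from the barrier at ωB97M-V/def2-TZVP, 11.1 kcal/mol: inside the allowance.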